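In the reactant `N[C:8](N)=[C:6](/[C:2](N)=N\O)[NH2:1]` the reacting carbon C6 carries three things: the amino nitrogen N1, the carbon C2 of the amidoxime group, and a double bond to C8. C8 bears two amino groups. C2 bears an amino group of its own and is doubly bonded to the nitrogen that holds the hydroxyl group. In the product `N[C:8](N)([C-:6]=[NH2+:1])/[C:2](N)=N\O` the amidoxime carbon stands on the neighbouring carbon. The bond C2-C8 forms and the bond C2-C6 breaks, so the whole amidoxime group moves from one carbon of the former double bond to the other. C8 then has four single bonds: to two amino groups, to C2 and to C6. C6 keeps two neighbours, C8 and N1, and is drawn with a negative formal charge beside a positive one on N1. In the drawn structures C6-C8 drops to a single bond and C6-N1 rises to a double bond. At the saddle point the reacting atoms C2, C6 and C8 form a ring of three atoms, the migrating carbon bridging the two carbons between which it moves.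

The saddle point and the minima on both sides of it were optimised at B3LYP-D3(BJ)/def2-SVP in the gas phase; each further level is a single point on those geometries. Two questions are open. How high is the barrier of this shift? How much does the number move when the level is changed? For what comes next, energies are given in electronic energy at B3LYP-D3(BJ)/def2-SVP in the gas phase, unless something else is named, and a barrier is counted from the minimum at the reactant end of the path.

The shifts come before the barriers themselves. The dispersion term is taken on its own: at B3LYP-D3(BJ)/def2-SVP, in electronic energy, the D3(BJ) dispersion term moves the barrier, counted from the minimum at the reactant end of the path, by 0.7 kcal/mol, which counts as about the same. Next comes the step to a different level with the triple-zeta basis set: in electronic energy in the gas phase, the change from B3LYP-D3(BJ)/def2-SVP to M06-2X/def2-TZVP//B3LYP-D3(BJ)/def2-SVP raises the barrier, counted from the minimum at the reactant end of the path, by 1.2 kcal/mol. For the remaining level, in electronic energy in the gas phase, the change from B3LYP-D3(BJ)/def2-SVP to ωB97M-V/def2-TZVP//B3LYP-D3(BJ)/def2-SVP moves the barrier, counted from the minimum at the reactant end of the path, by 1.0 kcal/mol, which counts as about the same.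

The barriers stand in the same order of levels. According to the calculations, the barrier in electronic energy above the minimum at the reactant end of the path in the gas phase, always with the saddle point and the minima on both sides as optimised at B3LYP-D3(BJ)/def2-SVP, comes to 61.9 kcal/mol at B3LYP-D3(BJ)/def2-SVP, 62.5 kcal/mol at B3LYP/def2-SVP, 63.0 kcal/mol at M06-2X/def2-TZVP and 62.9 kcal/mol at ωB97M-V/def2-TZVP.

What remains is the position of the product minimum relative to the reactant minimum. At the geometry's own level the calculation gives a reaction energy in electronic energy between the minima at the two ends of the path at B3LYP-D3(BJ)/def2-SVP in the gas phase that comes to 42.3 kcal/mol. With the dispersion term left out it gives a reaction energy in electronic energy between the minima at the two ends of the path at B3LYP/def2-SVP//B3LYP-D3(BJ)/def2-SVP in the gas phase that comes to 43.5 kcal/mol. The next single point gives a reaction energy in electronic energy between the minima at the two ends of the path at M06-2X/def2-TZVP//B3LYP-D3(BJ)/def2-SVP in the gas phase that comes to 42.2 kcal/mol. The final single point gives a reaction energy in electronic energy between the minima at the two ends of the path at ωB97M-V/def2-TZVP//B3LYP-D3(BJ)/def2-SVP in the gas phase that comes to 39.7 kcal/mol.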